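The forecaster thought of the short tether at once on seeing `F/[CH:3]=[CH:2]/[CH:4]=[CH:6]/CCC[CH:9]=[CH2:8]>>F[C@H:3]1[CH2:8][C@@H:9]2CCC[C@H:6]2[CH:4]=[CH:2]1`. The step drawn here, read from left to right, is an intramolecular Diels-Alder reaction. The diene runs through C3, C2, C4 and C6, with the fluorine on C3, and the alkene at the far end of the chain consists of C9 and the methylene end C8. Three methylene groups link C6 to C9. C2 and C4 are the inner carbons of the diene, each carrying one hydrogen. Two bonds form, C6-C9 and C3-C8. C4-C2 rises to a double bond. C6-C4 drops to a single bond, C2-C3 drops to a single bond, and C9-C8 drops to a single bond. The product `F[C@@H:3]1[CH:2]=[CH:4][C@@H:6]2CCC[C@H:9]2[CH2:8]1` has a six-membered ring fused to a five-membered ring. The fluorine stays on C3, which ends up bonded to both C2 and C8.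

The forecaster reasoned that the tether would keep C6 and C9 close together. C6-C9 should then be the more advanced of the two new bonds at the transition state. C3-C8 was expected to trail, with the tether pulling the other end in. The forecaster thought of the fluorine as a mild pi donor. It should push electron density toward C6 and add a further push toward bonding at that end. The forecaster expected one concerted step with two unequal ends. It guessed a separate length for each bond, the shorter for C6-C9 and the longer for C3-C8.

The height of the barrier was judged from three costs. The forecaster assumed that a trans ring fusion would add some cost in the forming smaller ring. It thought that a halogen on the diene terminus would slightly dampen the reaction. It reasoned that the chain would also pay for gathering itself into a gauche arrangement. The forecaster pictured forming bonds that would be only partly made at the saddle point, and a diene that would have lost only part of its conjugation. It concluded that the transition state would be central between reactant and product.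

The calculation locates a saddle point with a single imaginary frequency of 506i cm-1. C6-C9 makes up 45% of the stretching of the two forming bonds in the imaginary mode, and C3-C8 makes up 55% of the stretching of the two forming bonds in the imaginary mode. How long are the two new bonds at this point? The optimised structure has C6-C9 measuring 2.23 Å at the transition state. The forecast of 2.15 Å for C6-C9 is 0.08 Å shorter than the calculated value and counts as a hit. At the fluorine-bearing end of the diene, the same structure has C3-C8 measuring 2.23 Å. The forecast of 2.35 Å for C3-C8 is 0.12 Å longer than the calculated value and counts as a hit. C6-C9 at the transition state, 2.23 Å, and C3-C8, 2.23 Å, are about the same. For scale, the bicyclic product has C6-C9 measuring 1.53 Å at the product end of the path and C3-C8 measuring 1.53 Å.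

Next comes the question of how high the saddle point lies. Unless the sentence names something else, read every energy as electronic energy at ωB97M-V/def2-TZVP on geometries from B3LYP-D3(BJ)/def2-SVP in the gas phase and every barrier as measured from the minimum at the reactant end of the path. Passage through it costs a 24.1 kcal/mol barrier at ωB97M-V/def2-TZVP//B3LYP-D3(BJ)/def2-SVP in the gas phase, in electronic energy, above the minimum at the reactant end of the path. The blind forecast of 24.0 kcal/mol for the barrier in electronic energy above the minimum at the reactant end of the path at ωB97M-V/def2-TZVP//B3LYP-D3(BJ)/def2-SVP in the gas phase lies 0.1 kcal/mol under the calculated value and counts as a hit. The step as a whole comes to a -41.1 kcal/mol reaction energy at ωB97M-V/def2-TZVP//B3LYP-D3(BJ)/def2-SVP in the gas phase, in electronic energy, between the minima at the two ends of the path.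

What remains is the look of the transition state, and for that the bonds themselves have to be read. Bond orders are Wiberg bond orders in the IAO basis and charges are IAO charges, at B3LYP-D3(BJ)/def2-SVP. The two bonds being made show a C6-C9 bond order of 0.34 at the transition state and a C3-C8 bond order of 0.36. Along the carbons of the diene the computed structure has a C4-C2 bond order of 1.38, a C6-C4 bond order of 1.48 and a C2-C3 bond order of 1.46. The alkene contributes a C9-C8 bond order of 1.52. Along the path the bonds change in one stage, and along the path C3-C8 and C6-C9 change together. C6-C9 has covered 35% of the way to its product bond order at the transition state, and C3-C8 has covered 36% of the way to its product bond order. On average the two forming bonds stand at 35% of their change in bond order. The blind forecast that the transition state would be central does not hold: the transition state is early.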